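On the left of `Clc1cccc([C:3]2=[CH:7][CH:9]=[CH:2][C@H:5]2[SiH3:6])c1>>Clc1cccc([C@@:3]2([SiH3:6])[CH:5]=[CH:2][CH:9]=[CH:7]2)c1` you see a five-membered ring in which C5 carries the silyl group and a hydrogen, and right next to it C3 carries the chlorinated aryl group. On the right the ring is still five-membered, C3 carries both the silyl group and the aryl group, and C5 is left with its hydrogen. What has to change? Si6-C3 forms and Si6-C5 breaks. C5-C2 rises to a double bond, and so does C7-C9. C3-C7 drops to a single bond, and so does C9-C2. As drawn, from left to right, this step is a [1,5]-sigmatropic shift of a silyl group around a cyclopentadiene ring.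

What would you expect from the structures alone? The forecaster reasoned that silicon could bridge two carbons in a three-centre arrangement, and that this would ease the shift. The forecaster argued that migration onto a carbon already bearing a substituent would raise the barrier. On the energy of the two sides, the aryl group should lose its conjugation with the diene once C3 is saturated. The forecaster therefore expected the product to lie above the reactant. It reasoned that this climb would add to the barrier as well.

So how high is the barrier? Barriers are counted from the reactant at its lowest located minimum; unless something else is named they are given in electronic energy, in the gas phase, at ωB97M-V/def2-TZVP//B3LYP-D3(BJ)/def2-SVP. The calculation gives a barrier of 14.6 kcal/mol in electronic energy above the reactant at its lowest located minimum at ωB97M-V/def2-TZVP//B3LYP-D3(BJ)/def2-SVP in the gas phase. The blind forecast of 17.0 kcal/mol for the barrier in electronic energy above the reactant at its lowest located minimum at ωB97M-V/def2-TZVP//B3LYP-D3(BJ)/def2-SVP in the gas phase came out 2.4 kcal/mol too high.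

Where does the count start? You may also take the point where the path itself begins, and that choice gives a barrier of 14.6 kcal/mol in electronic energy above the minimum at the reactant end of the path at ωB97M-V/def2-TZVP//B3LYP-D3(BJ)/def2-SVP in the gas phase.

Now keep the geometries and change the level. The barrier in electronic energy above the reactant at its lowest located minimum in the gas phase, always with the saddle point and the minima on both sides as optimised at B3LYP-D3(BJ)/def2-SVP, comes to 17.2 kcal/mol at B3LYP-D3(BJ)/def2-SVP, 16.7 kcal/mol at B3LYP-D3(BJ)/def2-TZVP, 14.8 kcal/mol at M06-2X/6-31G(d), 14.6 kcal/mol at PBE0-D3(BJ)/def2-SVP and 14.6 kcal/mol at ωB97M-V/def2-TZVP. Start from the level of the geometry and go through the comparisons one at a time. First, in electronic energy in the gas phase, the change from B3LYP-D3(BJ)/def2-SVP to B3LYP-D3(BJ)/def2-TZVP//B3LYP-D3(BJ)/def2-SVP moves the barrier, counted from the reactant at its lowest located minimum, by 0.4 kcal/mol, which counts as about the same. Second, in electronic energy in the gas phase, the change from B3LYP-D3(BJ)/def2-SVP to M06-2X/6-31G(d)//B3LYP-D3(BJ)/def2-SVP lowers the barrier, counted from the reactant at its lowest located minimum, by 2.3 kcal/mol. Third, in electronic energy in the gas phase, the change from B3LYP-D3(BJ)/def2-SVP to PBE0-D3(BJ)/def2-SVP//B3LYP-D3(BJ)/def2-SVP lowers the barrier, counted from the reactant at its lowest located minimum, by 2.5 kcal/mol.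

Where does the step lead? The geometry's own level gives a reaction energy of 7.6 kcal/mol in electronic energy between the minima at the two ends of the path at B3LYP-D3(BJ)/def2-SVP in the gas phase. The path carries a reaction energy of 5.4 kcal/mol in electronic energy between the minima at the two ends of the path at ωB97M-V/def2-TZVP//B3LYP-D3(BJ)/def2-SVP in the gas phase. The two sides show a reaction energy of 5.4 kcal/mol in electronic energy between the separate, relaxed molecules of the two sides at ωB97M-V/def2-TZVP//B3LYP-D3(BJ)/def2-SVP in the gas phase. The blind forecast of 4.0 kcal/mol for the reaction energy in electronic energy between the separate, relaxed molecules of the two sides at ωB97M-V/def2-TZVP//B3LYP-D3(BJ)/def2-SVP in the gas phase came out 1.4 kcal/mol too low, which counts as a hit.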